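`[Rh+2:5]<-1<-2<-3<-4([O:1]C(=[O:6])C(C)(C)C)(<-[c]5(C)[c]1(C)[c]2(C)[c-]4(C)[c]53C)<-[n:2]1c(c(cc2ccccc21)CC)-c1[cH:3]n(nn1)-c1ccc(cc1)F`

We start with what holds still: on both sides of the step Rh5 keeps N2 of the quinoline and O1 of the carboxylate unit, and the fluorophenyl group stays on the triazole nitrogen next to C3. We draw it here: `[Rh+2:5]<-1<-2<-3<-4([O:1]C(=[O:6])C(C)(C)C)(<-[c]5(C)[c]1(C)[c]2(C)[c-]4(C)[c]53C)<-[n:2]1c(c(cc2ccccc21)CC)-c1[cH:3]n(nn1)-c1ccc(cc1)F>>[Rh+2:5]<-1<-2<-3<-45(<-[c]6(C)[c]1([c]2(C)[c]4(C)[c-]63C)C)(<-[n:2]1c2ccccc2cc(CC)c1-c1[c:3]5n(nn1)-c1ccc(F)cc1)<-[O:1]=C([OH:6])C(C)(C)C` At the start Rh5 holds pentamethylcyclopentadienyl and pivalate. We see O6 standing off the metal, doubly bonded to the carboxylate carbon, while H3 sits on C3, between the triazole carbon that carries the quinoline and the nitrogen that carries the fluorophenyl group. The step is a carbon-hydrogen cleavage at rhodium in which a bound carboxylate takes the hydrogen. By the drawing, Rh5-C3 and H3-O6 form, and C3-H3 breaks. Once C3 reaches Rh5, a five-membered ring closes through Rh5, N2, a quinoline carbon, a triazole carbon and C3. The source of geometries and energies is OrbMol v2 (a neural network potential). The whole bears one positive charge overall, and no counterion was included. This is a single step of the cycle, from a complex treated as already formed. Opening the carboxylate chelate comes before this step and is not in the barrier.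

The forecaster had the drawing, the kind of step and a note on the starting form, and no number. It took the metal for electron-poor and cationic, pulling hard on the nearby C3-H3 bond while the free oxygen O6 reached for H3, on a bond already acidic from the electron-poor triazole and its fluoroaryl neighbour. With so good an internal base it pictured a concerted six-membered saddle point, with modest stretching of C3-H3 and a contact between Rh5 and C3 well developed. It then weighed two costs: any contact of H3 with O6 and of a second oxygen with the metal at the start had to be reorganised, and the five-membered chelate had to flatten, pushing the ethyl group against the triazole and the quinoline benzo ring against the methyl-bearing ring. That led it to a moderate barrier. For the end it credited a strong bond from rhodium to the triazolyl carbon and a rigid chelate, with the neutral acid still held through O1, and it set the loss of the anionic oxygen donor against much of that gain, which left the step mildly downhill.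

We take the atoms in motion first. Rh5-C3 comes to 2.26 Å in the transition state, against 2.84 Å before the step and 2.03 Å after the step. The forecast of 2.20 Å for Rh5-C3 in the transition structure came out 0.06 Å too short. C3-H3 is 1.08 Å before the step and 1.35 Å in the transition structure. For C3-H3 in the transition state the forecast was 1.32 Å, 0.03 Å too short. At the transition state H3-O6 is 1.26 Å, after the step 0.98 Å. The angle C3-H3-O6 is 173° at the saddle point, and the angle O1-Rh5-C3 is 95° in the transition state. The angle N2-Rh5-C3 is 76° at the saddle and 77° after the step. Before the step Rh5-O1 is 2.05 Å, at the saddle point 2.10 Å, after the step 2.17 Å.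

Now we turn to the energies. OrbMol v2 aims to copy ωB97M-V/def2-TZVPD, and a small network taught at this level on like steps corrected the electronic energies. We use those corrected numbers for everything that follows. Counting starts at the starting minimum, in gas-phase electronic energy. We land on a saddle point 9.2 kcal/mol above the start. One initial conformer stands behind the barrier. On the barrier the forecaster named 15.0 kcal/mol, which is 5.8 kcal/mol too high. The end lies 5.8 kcal/mol below the start, and the same profile holds a barrier that comes to 15.0 kcal/mol for the way back. The forecast of -4.0 kcal/mol for end minus start lay 1.8 kcal/mol too high. Electronic energies contain no zero-point energy, and a hydrogen moves in this step.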